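Given the step `O=[C:4]1[CH:8]=[C:2](C(F)(F)F)[C@@H:7]1c1ccncc1>>O=[C:4]=[CH:8]/[C:2](C(F)(F)F)=[CH:7]/c1ccncc1`, a forecaster's eye would go to the ring bond that has to break, C4-C7.

The step drawn here, read from left to right, is an electrocyclic ring opening of a cyclobutenone to a vinylketene.

The reactant is a four-membered ring. In it C4 carries the carbonyl oxygen, C2 carries the trifluoromethyl group and C7 carries the pyridyl ring. Reading the two drawings against each other, C4-C7 breaks, C4-C8 rises to a double bond, C2-C7 rises to a double bond and C8-C2 drops to a single bond. C4 ends as the middle carbon of the ketene unit, between the carbonyl oxygen and C8. C2 keeps the trifluoromethyl group and C7 keeps the pyridyl ring, and these two carbons now share the new double bond.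

The forecaster reasoned that the carbonyl group at C4 would be the main driver of the step. As C4-C7 stretched, the oxygen lone pair and the carbonyl pi system should reorganize toward the cumulated ketene, and that change should lower the barrier. The forecaster thought that the pyridyl group on C7 would lower it further. Its pi system was expected to conjugate with the developing C2-C7 double bond. The trifluoromethyl group on C2 was thought to hinder the buildup of electron density slightly. The forecaster judged the height of the barrier from these effects. At the saddle point C4-C7 should be stretched beyond a single bond and should still be unbroken. The forecaster assumed that the reaction would be mildly downhill and that the bond would be partly broken. The forecaster concluded that the transition state would be central between reactant and product.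

For the energies that come next, barriers are counted from the reactant at its lowest located minimum; unless something else is named they are given in electronic energy, in the gas phase, at ωB97M-V/def2-TZVP//B3LYP-D3(BJ)/def2-SVP. The balance of the step as drawn is a reaction energy in electronic energy between the separate, relaxed molecules of the two sides at ωB97M-V/def2-TZVP//B3LYP-D3(BJ)/def2-SVP in the gas phase that comes to -1.8 kcal/mol. How much does a continuum around the molecule move the climb? Going from the gas phase to the SMD (solvation model based on density) continuum model of acetonitrile at B3LYP-D3(BJ)/def2-SVP, in electronic energy, raises the barrier, counted from the reactant at its lowest located minimum, by 1.6 kcal/mol. For the second solvent, going from the gas phase to the SMD (solvation model based on density) continuum model of toluene at B3LYP-D3(BJ)/def2-SVP, in electronic energy, raises the barrier, counted from the reactant at its lowest located minimum, by 1.1 kcal/mol. Now the height of the climb, at five levels. With the saddle point and the minima on both sides kept as optimised at B3LYP-D3(BJ)/def2-SVP, the barrier in electronic energy above the reactant at its lowest located minimum in the gas phase comes to 19.7 kcal/mol at B3LYP-D3(BJ)/def2-SVP, 18.8 kcal/mol at B3LYP-D3(BJ)/def2-TZVP, 23.8 kcal/mol at M06-2X/6-31G(d), 22.6 kcal/mol at PBE0-D3(BJ)/def2-SVP and 24.5 kcal/mol at ωB97M-V/def2-TZVP. The blind forecast of 33.0 kcal/mol for the barrier in electronic energy above the reactant at its lowest located minimum at ωB97M-V/def2-TZVP//B3LYP-D3(BJ)/def2-SVP in the gas phase lies 8.5 kcal/mol over the calculated value.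

Next comes the saddle point itself. The path has a single stage, and the saddle point carries a single imaginary frequency of 554i cm-1. For the bonds and charges that remain, the bond orders are of Wiberg's kind, in the IAO basis and the charges are IAO charges, at B3LYP-D3(BJ)/def2-SVP. The bond that has to break starts from a C4-C7 distance of 1.59 Å at the reactant end of the path and stands at a C4-C7 distance of 2.10 Å at the transition state. The forecast of 2.10 Å for C4-C7 is exactly the calculated value and counts as a hit.

The carbon that ends in the ketene unit has a charge of 0.39 e on C4 at the reactant end of the path and then a charge of 0.40 e on C4 at the transition state. The other end of the breaking bond has a charge of -0.16 e on C7 at the reactant end of the path and then a charge of -0.21 e on C7 at the transition state.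

The optimised saddle point has C4-C7 with a bond order of 0.41. The ring bonds on either side of C8 appear as C4-C8 with a bond order of 1.27 and C8-C2 with a bond order of 1.48, and the remaining one as C2-C7 with a bond order of 1.23. C4-C7 has made 56% of its change in bond order. On the place of the saddle point along the path, the blind forecast that the transition state would be central holds: this is a central transition state.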